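Notes to self, read the drawing before anything else: `Clc1c(N2CC[C@H](C2)N)c(c(N)c2c1n(C1CC1)cc(c2=O)[C:6](=O)[O-:4])F.[CH3:7][Cl:3]>>O=[C:6](c1c(c2c(N)c(F)c(c(Cl)c2n(c1)C1CC1)N1C[C@H](N)CC1)=O)[O:4][CH3:7].[Cl-:3]`. O4 is the charged oxygen of the carboxylate on the substrate. It is bonded to C6, and C6 hangs on a ring carbon right next to the ring carbonyl. C7 is the methyl carbon of the chloromethane, with three hydrogens and Cl3 on it and nothing else. The other groups of the substrate (amino, fluorine, chlorine, the cyclopropyl on nitrogen) are bonded to neither O4 nor C7. Two bonds change as drawn: O4-C7 forms and C7-Cl3 breaks, which leaves a methyl ester on C6 and a chloride ion. What happens here is an SN2 attack on an alkyl halide by a carboxylate.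

Next, what a forecaster reasoned from the structures alone. The forecaster pictured O4 attacking C7 opposite Cl3. It expected a fairly central transition state with both bonds stretched. The forecaster reasoned that a carboxylate would be a weakly basic nucleophile because its charge would be shared over two oxygens. Chloride was expected to be only a moderate leaving group. The forecaster expected the saddle point to lie above the separated species in electronic energy. It reasoned that joining two molecules into one would add a free energy cost on top.

So, the saddle point itself. The optimised structure has 2.01 Å for O4-C7 and 2.25 Å for C7-Cl3 at the saddle point, with O4-C7-Cl3 at 178° at the transition state. For scale, the same two bonds show C7-Cl3 of length 1.81 Å in the path's first minimum and an O4-C7 distance of 1.44 Å in the path's last minimum. The blind forecast of 2.00 Å for O4-C7 at the transition state is 0.01 Å shorter than the calculated value. On the breaking bond, the guess of 2.17 Å for C7-Cl3 is 0.08 Å shorter than the calculated value.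

How far have the bonds changed at this point? Wiberg bond orders and charges stem from GFN2-xTB. The calculation yields a bond order of 0.36 for O4-C7 at the transition state and a bond order of 0.52 for C7-Cl3, beside a bond order of 1.40 for C6-O4. And which partner gives, which takes? The substrate has given up charge at the transition state, and the chloromethane has taken up charge at the saddle point.

Now the energies. Geometries and energies are those of a neural network potential named OrbMol v2. Gas-phase free energy (low modes treated after Grimme, 298 K, 1 atm) is meant, counted from the isolated molecules, where nothing else is named. The step comes out with a barrier of 18.1 kcal/mol. The blind forecast of 19.0 kcal/mol for the barrier lies 0.9 kcal/mol over the calculated value. For the step as a whole, the calculation shows a reaction energy of 2.9 kcal/mol between the separate, relaxed molecules of both sides. The barrier rests on a single initial conformer. The potential approximates ωB97M-V/def2-TZVPD. In a polar solvent, which stabilises the halide ion, such an alkylation as a rule runs downhill; the uphill reaction energy holds for the gas phase.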